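The bonds to break in `COC[C:1]1=[C:3](C(=O)OC)[C@H:5]2CC[C@@H:6]1[C:8]2=[O:2]>>COC[C:1]1=[CH:6]CC[CH:5]=[C:3]1C(=O)OC.[C-:8]#[O+:2]` are C5-C8 and C6-C8; no bond between new partners has to be made.

The step drawn here, read from left to right, is a cheletropic loss of carbon monoxide from a cyclic ketone to a diene.

What is the ketone? It is a bicyclic molecule: a six-membered carbocycle spanned by a single carbonyl carbon. That bridging carbon is C8, double-bonded to O2 and single-bonded to C5 and C6.

What sits at the two atoms that lose C8? C5 and C6 each carry one hydrogen, and each is drawn as a stereocentre. A chain of two methylene groups links them, while C5 is also bonded to C3 and C6 to C1.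

Which groups stand next to them? C1 and C3 are joined by a double bond in the ketone. C1 bears a methoxymethyl group, and C3 bears a methyl ester group.

What becomes of the bonds among these four ring atoms? C3-C1 drops to a single bond. C5-C3 rises to a double bond, and C1-C6 rises to a double bond. The diene is drawn with no stereocentre.

What leaves the ring? C8 departs with O2 as carbon monoxide. C8-O2 rises to a triple bond, drawn with a formal negative charge on C8 and a formal positive charge on O2.

A solvent model enters by single points alone, on the geometries optimised in the gas phase; as its zero a barrier has the reactant at its lowest located minimum; one level serves throughout, B3LYP-D3(BJ)/def2-SVP, and the energies are electronic. In a conductor-like polarizable continuum model of acetonitrile this step's barrier is 36.3 kcal/mol; in the SMD (solvation model based on density) continuum model of acetonitrile it is 37.4 kcal/mol; the shift with the change of model is +1.1 kcal/mol. In the class as counted, 453 steps, the median shift of the barrier is +1.3 kcal/mol; eight of ten lie between +1.0 kcal/mol and +2.1 kcal/mol; this step belongs to those counted and lies within that span. As for a further step of this class, the barrier in the SMD model of acetonitrile is estimated as the one in the conductor-like model of acetonitrile plus 1.3 kcal/mol; the margin that goes with the estimate is 0.8 kcal/mol, the span's greatest distance from the median; the margin is as wide as the shift scatters in the class and says nothing of a model's accuracy; the margin of this class is larger than half of its median shift (0.8 kcal/mol against 1.3 kcal/mol): in eight of ten counted steps the barrier shifts the same way, by +1.0 kcal/mol at one end and +2.1 kcal/mol at the other. For the step at hand, 36.3 kcal/mol plus 1.3 kcal/mol gives 37.6 kcal/mol, while the SMD model of acetonitrile gives 37.4 kcal/mol, and that leaves 0.2 kcal/mol, inside the margin; without the 1.3 kcal/mol of the rule the gap is 1.1 kcal/mol.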